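`F[C:5](=[CH2:4])[CH:6]=[O:9].C1C[CH:3]=[CH:7]1`

The ring of reacting atoms at the saddle point holds six atoms, C4, C5, C6, O9, C3 and C7, in the endo arrangement, and the reaction is drawn as `F[C:5](=[CH2:4])[CH:6]=[O:9].C1C[CH:3]=[CH:7]1>>F[C:5]1=[CH:6][O:9][C@@H:3]2CC[C@@H:7]2[CH2:4]1`. As drawn, from left to right, this step is a hetero-Diels-Alder reaction of a heterodiene with an alkene. The heterodiene `[CH2:4]=[C:5](F)[CH:6]=[O:9]` is an unsaturated aldehyde: C4 is a methylene end doubly bonded to C5, C5 bears the fluorine atom and is joined to C6, and C6 carries one hydrogen and is doubly bonded to the oxygen O9. The alkene `[CH:3]1=[CH:7]CC1` is cyclobutene, a four-membered ring whose double bond C7-C3 joins two carbons with one hydrogen each; two methylene groups complete the ring. Two bonds form, C4-C7 and O9-C3. C4-C5, C6-O9 and C7-C3 each drop to a single bond, and C5-C6 rises to a double bond. The product has one new ring, which contains O9 and shares two carbons with the four-membered ring. In this class two molecules meet at the saddle point; level, geometries and harmonic frequencies: B3LYP-D3(BJ)/def2-SVP; ideal gases, 298.15 K, 1 atm each; barriers count from the separated molecules. Three terms lead from the electronic barrier to the free energy of activation: zero-point energy, thermal enthalpy, and minus the temperature times the entropy, each as a change. In electronic energy the barrier is 14.5 kcal/mol, in free energy 28.6 kcal/mol: this step's correction comes to +14.1 kcal/mol. The entropy term alone comes to +13.3 kcal/mol: at the saddle point two molecules move as one unit, and free motion has turned into vibration. 153 steps of the class are counted: their median correction is +14.6 kcal/mol, and four of five run from +13.8 kcal/mol to +15.5 kcal/mol; this step's correction lies inside that range. With only the electronic barrier of a further step in hand: add 14.6 kcal/mol, keep 0.9 kcal/mol as margin; at least four of five counted steps lay inside. The rule's answer for this step is 29.1 kcal/mol, the calculated barrier 28.6 kcal/mol; they part by 0.5 kcal/mol: inside the margin. This step's electronic barrier is better taken from ωB97M-V/def2-TZVP, which on the same geometries gives 21.6 kcal/mol.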